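Notes to self, the step as drawn: `CN=[C:4]=[N:8]C.COc1ccc([C:3](=[O:1])[OH:7])cc1>>C/N=[C:4](/[NH:8]C)[O:1][C:3](c1ccc(OC)cc1)=[O:7]`.

As drawn, from left to right, this step is an addition of a carboxylic acid to a carbodiimide over a ring of six, giving the O-acylisourea.

Two bonds are new on the product side, N8-H7 and C4-O1, and one is gone, O7-H7. The left side has two separate molecules. One is the carbodiimide: a central carbon, C4, with a nitrogen double-bonded on each side and a methyl group on each nitrogen. N8 is the labelled nitrogen; the other one carries no label. The second molecule is para-methoxybenzoic acid. Its carboxyl carbon is C3, with O1 drawn as the carbonyl oxygen and O7 as the hydroxyl oxygen, and H7 is the acid hydrogen on O7. The aryl ring on C3 has the methoxy group para to the carboxyl group.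

The right side is one molecule. Note which oxygen does what: O1, the carbonyl oxygen of the acid, is the one bonded to C4, and O7, the hydroxyl oxygen, is the one that loses H7. C3-O7 rises to a double bond and O1-C3 drops to a single bond, so the two oxygens trade their drawn roles: O7 is the carbonyl oxygen of the product, and O1 is the bridge between C3 and C4. N8-C4 drops to a single bond, and the former H7 is on N8. C4 has two bonded atoms in the carbodiimide and three in the product. No atom carries a formal charge on either side.

In this class two molecules become one; the two reaction energies told here are taken between the separate, relaxed molecules of the two sides, as the product side's energy less the reactant side's; geometries, harmonic frequencies and energies are all computed at B3LYP-D3(BJ)/def2-SVP in the gas phase. The correction of this step is +2.5 kcal/mol: its reaction energy is -21.4 kcal/mol in electronic energy and -18.9 kcal/mol with zero-point energy. Every vibration keeps some energy even at absolute zero, its zero-point energy; where two molecules join, part of their translation and rotation turns into new vibrations, which add to the product side's zero-point energy. Leaving the class aside and counting all 22,029 computed steps in which two molecules become one, none larger than 28 non-hydrogen atoms, the corrections centre on a median of +4.5 kcal/mol, with four in five between +3.4 kcal/mol and +5.6 kcal/mol; a step of an unknown class can go by this: add 4.5 kcal/mol to its electronic reaction energy, give or take 1.1 kcal/mol. That count is mostly of cycloadditions, though, and a whole class of any kind can lie outside its margin. Counting this class alone, 49 steps give a median correction of +2.6 kcal/mol, four in five between +2.4 kcal/mol and +2.9 kcal/mol; the step told here stands inside that range. To estimate the reaction energy with zero-point energy of a further step of this class, add 2.6 kcal/mol to its electronic reaction energy and allow 0.3 kcal/mol, as far as that range reaches from the median; it is the correction's spread that the margin measures: how accurate the reaction energy is at this level is another matter. This step by the coarser rule: -16.9 kcal/mol, against -18.9 kcal/mol from the calculation, a gap of 2.0 kcal/mol, outside that rule's margin of 1.1 kcal/mol. The class's rule, worked likewise: -21.4 kcal/mol plus 2.6 kcal/mol gives -18.8 kcal/mol, 0.1 kcal/mol from the computed -18.9 kcal/mol, inside the class's margin of 0.3 kcal/mol; on this step the class's rule is the closer of the two.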